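`CC[C@@H]1[N:9](C)[CH2:4]1`

N9-H4 has to be made and C4-H4 has to be broken in `CC[C@@H]1[N:9](C)[CH2:4]1>>CC[C@@H]1[NH+:9](C)[CH-:4]1`. A class here gathers steps in which the same bonds change; in this step a hydrogen-nitrogen bond forms and a carbon-hydrogen bond breaks; its fellow members are steps that start from one molecule, from two public data sets, recomputed here. Membership goes by the changing bonds and by which of them share an atom, not by what else the molecule bears; the largest member has 9 non-hydrogen atoms.

What is the reactant? It is an aziridine, a three-membered ring of one nitrogen and two carbons, drawn neutral, with no formal charge on any atom.

What sits on the nitrogen? N9 bears a methyl group and two ring bonds, one to C4 and one to the ring carbon that carries the ethyl group. It also has a lone pair, and no hydrogen is attached to it. The ethyl-bearing carbon is a stereocentre with one hydrogen of its own.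

What sits on the carbon that gives up the hydrogen? C4 is the methylene carbon of the ring. It bears H4 and a second hydrogen, and its other two bonds run to N9 and to the ethyl-bearing carbon.

Where does the hydrogen go? H4 shifts from C4 to N9, two atoms joined by a ring bond.

What is new in the product? N9 now bears the former H4 and a formal positive charge, with four bonds in all. C4 bears a single hydrogen and a formal negative charge. The product is an isomer of the reactant, with opposite formal charges on neighbouring ring atoms.

Electronic energies in the gas phase, barriers from the minimum at the reactant end of the path; both levels on geometries from B3LYP-D3(BJ)/def2-SVP. 67.3 kcal/mol at B3LYP-D3(BJ)/def2-SVP, 66.1 kcal/mol at ωB97M-V/def2-TZVP: this step's barrier moves by -1.2 kcal/mol between the two. Among the 223 steps of its class computed alike the median move is -0.8 kcal/mol; between -2.2 kcal/mol and +1.9 kcal/mol lie eight of ten: this step lies inside that span. Here the allowance outweighs the class's median move, -0.8 kcal/mol; for a next step computed alike expect the barrier at ωB97M-V/def2-TZVP within 2.7 kcal/mol of its barrier at B3LYP-D3(BJ)/def2-SVP plus the class's median: it held in eight of ten or more of these steps. With nothing added this step's barriers at B3LYP-D3(BJ)/def2-SVP and at ωB97M-V/def2-TZVP lie 1.2 kcal/mol apart; with the median added the sum reads 66.5 kcal/mol and misses by 0.4 kcal/mol: within the allowance. This step is one of the 223 steps counted.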